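`C[C@@:9]1(c2ccc(C(F)(F)F)cc2)[CH:5]=[CH:8][CH2:1][S:4]1(=O)=O>>C/[C:9](c1ccc(C(F)(F)F)cc1)=[CH:5]\[CH:8]=[CH2:1].O=[S:4]=O`

`CC(C)C[C@@:9]1(C)[CH:5]=[CH:8][CH2:1][S:4]1(=O)=O>>CC(C)C/[C:9](C)=[CH:5]/[CH:8]=[CH2:1].O=[S:4]=O`

The pair shown is made of two reactions of a single class: from left to right as drawn, a cheletropic loss of sulfur dioxide from a 3-sulfolene to a diene each time.

One change separates the two structures: the group on C9, a 4-(trifluoromethyl)phenyl ring in the 4-(trifluoromethyl)phenyl member and an isobutyl chain in the isobutyl member. Left-hand side, both members: one molecule, a five-membered ring of C9, C5, C8, C1 and S4. S4 bears two oxygens, C1 is a methylene, C5 and C8 share the ring double bond, and C9 bears a methyl group plus the varied group. Right-hand side, both members: two molecules. One is an open-chain diene with the carbon sequence C9, C5, C8, C1, ending in a methylene at C1. The other is sulfur dioxide, which holds S4 and its two oxygens.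

Now the bonds. C9-S4 breaks and C1-S4 breaks, so the five-membered ring is gone. C9-C5 rises to a double bond, and C8-C1 rises to a double bond. C5-C8 drops to a single bond. No two atoms are joined on the right that are unconnected on the left.

The varied group stands directly on C9, an atom whose bonds change, on both sides of each reaction. On the left, C9 holds it next to S4; on the right, it stands on the diene carbon at the far end from C1. In the 4-(trifluoromethyl)phenyl member, a ring carbon is the atom bonded to C9, and the trifluoromethyl group stands further off, across that benzene ring. In the isobutyl member, a methylene is the atom bonded to C9, and the branch point stands one carbon further off.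

The reaction energies compared are electronic ones, for the gas phase; both reaction energies are defined alike: the difference between the separate, relaxed molecules of the two sides, with the left-hand side subtracted; a difference of 1.0 kcal/mol or less is too close to call; above that, the lower reaction energy is the more negative or less positive one; the same structures, those optimised at B3LYP-D3(BJ)/def2-SVP, are used at both levels.

Taken at B3LYP/def2-SVP, the reaction energy is -5.0 kcal/mol in the 4-(trifluoromethyl)phenyl member's case and -1.5 kcal/mol in the isobutyl member's: the 4-(trifluoromethyl)phenyl member is lower in reaction energy by 3.5 kcal/mol.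

The 4-(trifluoromethyl)phenyl member has a reaction energy of 5.8 kcal/mol at B3LYP-D3(BJ)/def2-SVP, the isobutyl member one of 9.6 kcal/mol: the 4-(trifluoromethyl)phenyl member is lower in reaction energy by 3.8 kcal/mol.

Run the isobutyl member's reaction forwards and the 4-(trifluoromethyl)phenyl member's backwards, on paper: the energy of that exchange is the isobutyl member's reaction energy less the 4-(trifluoromethyl)phenyl member's.

The 4-(trifluoromethyl)phenyl member's reaction energy shifts by +10.8 kcal/mol between B3LYP/def2-SVP and B3LYP-D3(BJ)/def2-SVP; the isobutyl member's shifts by +11.1 kcal/mol; the difference between the two changes by 0.3 kcal/mol, from +3.5 kcal/mol to +3.8 kcal/mol.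

For this class the count runs over 397 pairs, which draw on 293 reactions: a reaction energy shifts by 7.8 kcal/mol in the median, a difference by 0.3 kcal/mol (sizes only); eight in ten differences change by 0.9 kcal/mol at most; ranking is possible at B3LYP/def2-SVP for 300 pairs: at B3LYP-D3(BJ)/def2-SVP the ranking comes out the same in 284, opposite in none, too close to call in 16; this pair is part of that count.

In the case of one more pair from this class, carry the difference at B3LYP/def2-SVP over unchanged; eight times out of ten the difference at B3LYP-D3(BJ)/def2-SVP lies within 0.9 kcal/mol of that; the lower member stays the lower in 284 of 300 pairs that can be ranked; the 0.3 kcal/mol of a difference compares with 7.8 kcal/mol for a reaction energy on its own: at least double; whether either level is right in itself, these counts do not say.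

The rule, applied to this pair, misses by 0.3 kcal/mol, within the 0.9 kcal/mol allowed; at B3LYP/def2-SVP as at B3LYP-D3(BJ)/def2-SVP, the lower reaction energy belongs to the 4-(trifluoromethyl)phenyl member.

How often such an estimate holds was counted on some computed cases of the class; for further cases it may hold less often.

The reaction energies are better taken from ωB97M-V/def2-TZVP, which on the same geometries gives +13.9 kcal/mol for the 4-(trifluoromethyl)phenyl member and +15.9 kcal/mol for the isobutyl member.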